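`C[C@H:4]1[CH:1]=[C:6](c2ccc(Cl)cc2)[CH2:3][C:2](=O)[O:7]1>>C/[CH:4]=[CH:1]/[C:6](c1ccc(Cl)cc1)=[CH2:3].O=[C:2]=[O:7]`

`C[C@@H:4]1[CH:1]=[C:6](Br)[CH2:3][C:2](=O)[O:7]1>>C/[CH:4]=[CH:1]/[C:6](Br)=[CH2:3].O=[C:2]=[O:7]`

The pair shown is made of two reactions of a single class: from left to right as drawn, a retro-hetero-Diels-Alder loss of carbon dioxide from a 3,6-dihydro-2-pyranone to a diene each time.

The group on C6 is what differs: a 4-chlorophenyl group in the 4-chlorophenyl member, a bromine atom in the bromo member. On the left-hand side of each reaction stands one molecule, a six-membered ring that runs from O7 through C2, C3, C6 and C1 to C4 and back to O7. C2 carries the carbonyl oxygen, C4 carries a methyl group, and C6 and C1 share the ring's carbon-carbon double bond. On the right-hand side stand two molecules: carbon dioxide, built from C2, O7 and the carbonyl oxygen, and an open-chain diene, in which C3, C6, C1 and C4 form a chain of four carbons with the methyl group on C4. The same bonds change in both members. C3-C2 breaks and C4-O7 breaks. C3-C6 rises to a double bond, C1-C4 rises to a double bond and O7-C2 rises to a double bond; C6-C1 drops to a single bond. On each side the group stands on C6, itself an atom whose bonds change. C6 is next to C3, one end of the broken C3-C2 bond, and two bonds away from C4, one end of the broken C4-O7 bond. In the diene, C6 is an inner carbon of the chain.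

A reaction energy is, for both members, the difference between the separate, relaxed molecules of the two sides, left-hand side subtracted from right-hand side; two reaction energies within 1.0 kcal/mol of each other are too close to call; otherwise the more negative one is named as the lower; the four numbers rest on the structures optimised at B3LYP-D3(BJ)/def2-SVP, on which the harmonic frequencies are computed at the same level; the four reaction energies are computed at B3LYP-D3(BJ)/def2-SVP for the gas phase; in the free energies the temperature is 298.15 K and each molecule is an ideal gas at 1 atm; both reactions split one molecule into two; the entropy gained with the new free motion enters only the free energy, with a minus sign.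

The reaction energies in electronic energy are 4.4 kcal/mol (the 4-chlorophenyl member) and 2.2 kcal/mol (the bromo member); the bromo member's reaction energy is the lower of the two, by 2.2 kcal/mol.

The 4-chlorophenyl member's reaction energy in free energy amounts to -10.5 kcal/mol, the bromo member's to -12.1 kcal/mol; the bromo member's reaction energy is the lower of the two, by 1.6 kcal/mol.

On paper, the bromo member's reaction forwards and the 4-chlorophenyl member's backwards add up to an exchange, whose energy is the bromo member's reaction energy less the 4-chlorophenyl member's.

Between electronic energy and free energy the shifts in reaction energy are -14.9 kcal/mol for the 4-chlorophenyl member, -14.3 kcal/mol for the bromo member; the difference reads -2.2 kcal/mol in electronic energy and -1.6 kcal/mol in free energy and so changes by 0.6 kcal/mol.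

For 300 pairs from 247 reactions of the class, a reaction energy shifts by 14.4 kcal/mol in the median, a difference by 0.5 kcal/mol (sizes only); eight in ten differences change by 1.2 kcal/mol at most; 215 pairs can be ranked in electronic energy, and in free energy the ranking is unchanged in 176, reversed in 1 and lost, as too close, in 38; this pair is part of that count.

If a further pair from the class is to be judged, take the difference in free energy to be its value in electronic energy: within 1.2 kcal/mol of that value eight times out of ten; of the 215 ranked pairs the ranking survives in 176; single reaction energies are shifted at least twice as much, 14.4 kcal/mol against 0.5 kcal/mol in the median; the counts compare one setting with the other and give no verdict on the harmonic treatment.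

In this pair the difference changes by 0.6 kcal/mol, within the rule's 1.2 kcal/mol; in electronic energy as in free energy, the lower reaction energy belongs to the bromo member.

How often such an estimate holds was counted on some computed cases of the class; for further cases it may hold less often.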